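Before any number is trusted, what do the drawn structures themselves say? The furan `CC[c:6]1o[cH:7][cH:4][cH:8]1` carries an ethyl group on C6, next to the ring oxygen, while C7 on the other side of that oxygen bears only hydrogen. C8 and C4 are the two remaining ring carbons, each with one hydrogen. The partner `C[C:1](C=O)=[CH2:5]` has a double bond C1-C5: C1 holds a methyl group and the aldehyde group, and C5 is a plain methylene end.

The product `CC[C@:6]12O[C@H:7]([CH:4]=[CH:8]1)[CH2:5][C@@:1]2(C)C=O` tells which atoms meet. C6-C1 forms, joining the two carbons that carry substituents, and C7-C5 forms between the two that carry none. C6-C8 drops to a single bond, C4-C7 drops to a single bond, and C1-C5 drops to a single bond. C8-C4 rises to a double bond. The oxygen ends as a bridge between C6 and C7.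

At the saddle point the reacting atoms form a ring of six atoms, in the exo arrangement, with the aldehyde partner s-cis. This geometry, like the minima on both sides of it, was optimised at B3LYP-D3(BJ)/def2-SVP in the gas phase; the other levels are single points on these structures.

What has to be fixed before a barrier means anything? The convention: barriers are counted from the separated molecules; unless something else is named they are given in electronic energy, in the gas phase, at B3LYP-D3(BJ)/def2-SVP.

How far does the number depend on the level named with it? That is the open question, and it is asked of this saddle point alone. For the first change of level, going from B3LYP-D3(BJ)/def2-SVP to M06-2X/6-31G(d)//B3LYP-D3(BJ)/def2-SVP, in electronic energy in the gas phase, raises the barrier, counted from the separated molecules, by 2.6 kcal/mol. For the second change, going from B3LYP-D3(BJ)/def2-SVP to ωB97M-V/def2-TZVP//B3LYP-D3(BJ)/def2-SVP, in electronic energy in the gas phase, raises the barrier, counted from the separated molecules, by 6.8 kcal/mol.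

And what are the barriers themselves, level by level in the same order? Here the barrier in electronic energy above the separated molecules in the gas phase, always with the saddle point and the minima on both sides as optimised at B3LYP-D3(BJ)/def2-SVP, comes to 14.1 kcal/mol at B3LYP-D3(BJ)/def2-SVP, 16.7 kcal/mol at M06-2X/6-31G(d) and 20.8 kcal/mol at ωB97M-V/def2-TZVP.

What of the energy of the whole step? With the geometry's own level the calculation finds a reaction energy in electronic energy between the separate, relaxed molecules of the two sides at B3LYP-D3(BJ)/def2-SVP in the gas phase that comes to -6.0 kcal/mol. The next level yields a reaction energy in electronic energy between the separate, relaxed molecules of the two sides at M06-2X/6-31G(d)//B3LYP-D3(BJ)/def2-SVP in the gas phase that comes to -12.8 kcal/mol. The third level returns a reaction energy in electronic energy between the separate, relaxed molecules of the two sides at ωB97M-V/def2-TZVP//B3LYP-D3(BJ)/def2-SVP in the gas phase that comes to -11.0 kcal/mol.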